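Next to the reacting atoms of `C[C:11]1=[C:3](C=O)[C@H:9]2[C:5](C(F)(F)F)=[CH:4][C@@H:2]1[C:10](=O)[O:7]2>>O=[C:10]=[O:7].C[c:11]1[cH:2][cH:4][c:5](C(F)(F)F)[cH:9][c:3]1C=O` sit a methyl group, a formyl group and a trifluoromethyl group. As drawn, from left to right, this step is a retro-Diels-Alder loss of carbon dioxide from the bicyclic adduct of a 2-pyrone and an alkyne. The starting molecule, `C[C:11]1=[C:3](C=O)[C@@H:9]2[O:7][C:10](=O)[C@H:2]1[CH:4]=[C:5]2C(F)(F)F`, has two bridgehead carbons, C2 and C9, each bearing one hydrogen. Three bridges join them. One runs through C11 and C3, which share a double bond; one runs through C4 and C5, which share a second double bond; the third runs through C10 and O7, an ester link in which C10 also carries a carbonyl oxygen. C2 is bonded to C10, C11 and C4, and C9 is bonded to O7, C3 and C5. The methyl group stands on C11, next to C2; the formyl group stands on C3 and the trifluoromethyl group on C5, both next to C9; C4, next to C2, bears a hydrogen. Two bonds break: C2-C10 and C9-O7. The ester bridge departs as carbon dioxide, `O=[C:10]=[O:7]`, and O7-C10 rises to a double bond. What is new in the other product, `C[c:11]1[cH:2][cH:4][c:5](C(F)(F)F)[cH:9][c:3]1C=O`, is the benzene ring through C2, C4, C5, C9, C3 and C11, with a hydrogen on C2 and on C9 and no bond from either to the departed bridge. Gas phase, electronic energies, barriers from the reactant at its lowest located minimum; the geometries come from B3LYP-D3(BJ)/def2-SVP. This step's barrier reads 15.2 kcal/mol at B3LYP-D3(BJ)/def2-SVP and 19.5 kcal/mol at ωB97M-V/def2-TZVP, a move by +4.3 kcal/mol. The 357 steps of its class computed alike show +4.8 kcal/mol in the median for that change, eight of ten between +4.3 kcal/mol and +5.3 kcal/mol: this step lies at the lower edge of that span. For a next step of this class computed alike, add the class's median to its barrier at B3LYP-D3(BJ)/def2-SVP and allow 0.5 kcal/mol either way for the barrier at ωB97M-V/def2-TZVP: the sum lay that near in eight of ten or more of the steps counted. Taken as it is, this step's barrier at B3LYP-D3(BJ)/def2-SVP misses the one at ωB97M-V/def2-TZVP by 4.3 kcal/mol; the class's median added gives a sum of 20.0 kcal/mol, 0.5 kcal/mol away: within the allowance. The 357 steps counted include this step.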